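`CC(C)(C)[C:8]1=[C:3](C)[CH2:4]O[CH2:5]1>>CC(C)(C)[c:8]1[c:3](C)[cH:4]o[cH:5]1.[H][H]`

`C[C:3]1=[C:8](Oc2ccccc2)[CH2:5]O[CH2:4]1>>C[c:3]1[c:8](Oc2ccccc2)[cH:5]o[cH:4]1.[H][H]`

The two reactions drawn here belong to one class: read from left to right, each is a loss of dihydrogen from a five-membered ring (a 1,4-elimination across the ring).

Both members share one five-membered ring, made up of C3, C4, the ring oxygen, C5 and C8. A double bond joins C3 and C8, a methyl group sits on C3, and C4 and C5 are methylene carbons linked through the ring oxygen, which makes each reactant a dihydrofuran. In the tert-butyl member and the phenoxy member alike, the C4-H4 bond breaks, the H5-C5 bond breaks and the H5-H4 bond forms, so one hydrogen leaves each methylene carbon. Within the ring, C8-C3 drops to a single bond, while C5-C8 and C3-C4 each rise to a double bond. The one group that changes sits on C8: the tert-butyl member carries a tert-butyl group, bound through its quaternary carbon, and the phenoxy member carries a phenoxy group, bound through its oxygen. C8 stands next to C5, where a carbon-hydrogen bond breaks, and two bonds from C4, where the other one breaks. The products of each reaction are dihydrogen and a furan that keeps the methyl group on C3 and the varied group on C8.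

A barrier means, for both members, the height above the reactant at its lowest located minimum; all barriers here are electronic energies in the gas phase; each structure is the one optimised at B3LYP-D3(BJ)/def2-SVP, whatever the level of its energy; at 1.0 kcal/mol or less a gap counts as too close to call. At B3LYP-D3(BJ)/def2-SVP the barrier is 50.3 kcal/mol for the tert-butyl member and 51.6 kcal/mol for the phenoxy member; the gap is 1.3 kcal/mol, and the lower barrier is the tert-butyl member's. The tert-butyl member's barrier stands at 52.9 kcal/mol and the phenoxy member's at 54.6 kcal/mol at ωB97M-V/def2-TZVP, a gap of 1.7 kcal/mol with the tert-butyl member as the lower. The change from B3LYP-D3(BJ)/def2-SVP to ωB97M-V/def2-TZVP moves the tert-butyl member's barrier by +2.6 kcal/mol and the phenoxy member's by +3.0 kcal/mol; the gap, the phenoxy member's barrier less the tert-butyl member's, goes from +1.3 kcal/mol to +1.7 kcal/mol: a move of 0.4 kcal/mol. Over 213 counted pairs, made of 178 reactions of this class, the sizes of the moves have these medians: 2.7 kcal/mol for a barrier, 0.1 kcal/mol for a gap; for eight of ten gaps the move is 0.3 kcal/mol or less; the order that is called at B3LYP-D3(BJ)/def2-SVP, in 60 pairs, stands at ωB97M-V/def2-TZVP in 56, is turned round in none and is too close to call in 4; this pair is among those counted. Turning to a further pair of the class, the gap at B3LYP-D3(BJ)/def2-SVP carries over to ωB97M-V/def2-TZVP as it is, within 0.3 kcal/mol in eight cases of ten; the barriers themselves move at least twice as far: 2.7 kcal/mol in the median against 0.1 kcal/mol; what is counted is how the change of level carries through a pair, not the error of either level. Worked on this pair: a move of 0.4 kcal/mol, beyond the 0.3 kcal/mol that eight of ten keep; the order of the two holds, with the tert-butyl member the lower at B3LYP-D3(BJ)/def2-SVP as at ωB97M-V/def2-TZVP.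

How often such an estimate holds was counted on some computed cases of the class; for further cases it may hold less often.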